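`O=[N+]([O-])c1ccc([C:1]2=[CH:9][C@H:7]3[C:6](=O)[O:8][C@@H:11]2[C:10](C(F)(F)F)=[CH:4]3)cc1`

Look at C7-C6 and C11-O8 in this reaction, the two bonds that you have to break: `O=[N+]([O-])c1ccc([C:1]2=[CH:9][C@H:7]3[C:6](=O)[O:8][C@@H:11]2[C:10](C(F)(F)F)=[CH:4]3)cc1>>O=[C:6]=[O:8].O=[N+]([O-])c1ccc(-[c:1]2[cH:11][c:10](C(F)(F)F)[cH:4][cH:7][cH:9]2)cc1`. As drawn, from left to right, this step is a retro-Diels-Alder loss of carbon dioxide from the bicyclic adduct of a 2-pyrone and an alkyne. And which bonds have to be made? You will find no pair of atoms that stands apart in the adduct and is joined in the products.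

What is the reactant? It is one molecule, a bicycle with C7 and C11 as its bridgeheads, each bearing one hydrogen. Three bridges of two atoms link them. In the lactone bridge, C6 sits on C7, carries a carbonyl oxygen and is bound to the ring oxygen O8, and O8 sits on C11. The second bridge runs from C7 through C9 and C1 to C11, with C9-C1 drawn double; C9 bears a hydrogen and C1 a para-nitrophenyl group. The third runs from C7 through C4 and C10 to C11, with C4-C10 drawn double; C4 bears a hydrogen and C10 the trifluoromethyl group.

What do you get? C6 and O8 depart as carbon dioxide, and O8-C6 rises to a double bond. The carbons C1, C9, C7, C4, C10 and C11 make up a new benzene ring: C7-C4, C7-C9, C10-C11 and C11-C1, drawn single in the adduct, are now ring bonds of it, as are C4-C10 and C9-C1, drawn double there. C7 and C11 are now ring carbons bearing one hydrogen each, and C1 and C10 stand meta to each other across C11.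

Counted from the reactant at its lowest located minimum: electronic energies, gas phase, geometries from B3LYP-D3(BJ)/def2-SVP throughout. At B3LYP-D3(BJ)/def2-SVP this step's barrier is 16.7 kcal/mol, at ωB97M-V/def2-TZVP 20.8 kcal/mol: a move by +4.1 kcal/mol. In its class, 357 steps computed alike, the same change comes to +4.8 kcal/mol in the median and to between +4.3 kcal/mol and +5.3 kcal/mol in eight of ten: this step lies under the lower end of that span. Take the barrier at B3LYP-D3(BJ)/def2-SVP of a next step computed alike and add the median of its class; the barrier at ωB97M-V/def2-TZVP should lie within 0.5 kcal/mol of that: eight of ten or more of the counted steps lay inside. Taken as it is, this step's barrier at B3LYP-D3(BJ)/def2-SVP misses the one at ωB97M-V/def2-TZVP by 4.1 kcal/mol; with the median added it reads 21.5 kcal/mol and misses by 0.7 kcal/mol: outside the allowance. This step is itself among the 357 steps counted.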